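`c1(C#N)nc2[n:5]([c:6]([n:4]c2cc1)-[c:8]1[cH:10]ncn[c:11]1[CH:7]([F:1])F)C1[CH2:3]C1`

A: Begin with the groups that flank the bond C8-C6 in this molecule: `c1(C#N)nc2[n:5]([c:6]([n:4]c2cc1)-[c:8]1[cH:10]ncn[c:11]1[CH:7]([F:1])F)C1[CH2:3]C1`. Around C8-C6, N5 bears a branched alkyl carbon, N4 is bare, C11 bears a branched alkyl carbon and C10 bears a hydrogen.

B: Let me put names on those. N5 carries a cyclopropyl ring, and H3 sits on a ring carbon beyond the carbon bonded to N5. C11 carries a difluoromethyl group through C7, and that carbon holds F1 and H7. C8 belongs to a pyrimidine ring, and C6 belongs to an imidazole ring fused to a pyridine ring with a nitrile on it.

A: What moves here?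

B: No bond forms or breaks: this is a turn around the bond between two aromatic rings, through the flat form. Going through the plane brings C11 past N4 and C10 past N5.

A: The drawing leaves plenty open, then. How far do the ring planes stand from each other at each point? How near do the passing atoms come? Does the bond C8-C6 change length, and does the angle at C8 open? Does the difluoromethyl group stay still? What does the passage cost?

B: Here is where the answers come from. The coordinates and energies were taken from the neural network potential OrbMol v2. Take the shape first.

A: The angle between the two ring planes reads 7° at the top of the barrier, against about 55° in the starting form and about 75° in the final form. At the top of the barrier the dihedral angle C11-C8-C6-N5 comes to -171°.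

B: And the bond and the angle?

A: In the starting form C8-C6 is 1.47 Å, at the top of the barrier 1.48 Å, in the final form 1.48 Å. The angle C11-C8-C6 keeps the value 122° from start to end.

B: Now the passing atoms.

A: Where C11 passes N4, the nearest approach is H7···N4 at 2.29 Å. Where C10 passes N5, the nearest approach is H10···H3 at 2.29 Å.

B: And the difluoromethyl group?

A: The group joined through C11-C7 turns as well. The dihedral angle C8-C11-C7-F1 measures 71° at the top of the barrier.

B: The potential was fitted to ωB97M-V with def2-TZVPD. Now the cost.

A: The measure is gas-phase electronic energy, from the starting minimum. The passage carries a barrier of 6.9 kcal/mol. The barrier is that of one starting conformer.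

B: And the far side of the top?

A: The end lies 1.8 kcal/mol above the start. That leaves a barrier of 5.1 kcal/mol for the way back.

B: Was every passage through the plane computed?

A: A second flat form, C11 beside N5, was left out.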